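Exam question: for the step `N#CC[N:2]=[N+:1]=[N-:4].CC(C)OC[C:8]#[CH:6]>>CC(C)OC[c:8]1[n:2](CC#N)[n:1][n:4][cH:6]1`, how high is the barrier at each of three levels of theory?

At the saddle point the reacting atoms form a ring of five atoms: N2, N1, N4, C6 and C8. In the drawn reactants, N2 carries the cyanomethyl group and C8 carries the isopropoxymethyl group. N1 stands between N2 and N4, and N4 is the end atom of the nitrogen chain. C6 is the alkyne carbon that bears hydrogen, triply bonded to C8. Two bonds form in this step: N2-C8 is one new bond and N4-C6 is the other. The step drawn here, read from left to right, is a 1,3-dipolar cycloaddition of an azide to an alkyne.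

The saddle point and the minima on both sides were optimised at B3LYP-D3(BJ)/def2-SVP in the gas phase. The two other levels, B3LYP-D3(BJ)/6-31G(d) and ωB97X-D/def2-SVP, are single points on those geometries. The first of these changes the basis set and keeps the functional; the second keeps the basis set and changes the functional.

Three things are open. What does the change of basis set do to the barrier? What does the change of functional do to it? And what are the barrier and the reaction energy at each level?

What follows is electronic energy at B3LYP-D3(BJ)/def2-SVP in the gas phase, with each barrier counted from the separated molecules, wherever nothing else is named.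

Taking the basis set to begin with, in electronic energy in the gas phase, the change from B3LYP-D3(BJ)/def2-SVP to B3LYP-D3(BJ)/6-31G(d)//B3LYP-D3(BJ)/def2-SVP lowers the barrier, counted from the separated molecules, by 1.1 kcal/mol. Turning to the functional, in electronic energy in the gas phase, the change from B3LYP-D3(BJ)/def2-SVP to ωB97X-D/def2-SVP//B3LYP-D3(BJ)/def2-SVP raises the barrier, counted from the separated molecules, by 4.2 kcal/mol.

Now the barriers themselves, beginning at the geometry's own level: the barrier in electronic energy above the separated molecules in the gas phase, always with the saddle point and the minima on both sides as optimised at B3LYP-D3(BJ)/def2-SVP, comes to 7.0 kcal/mol at B3LYP-D3(BJ)/def2-SVP, 5.9 kcal/mol at B3LYP-D3(BJ)/6-31G(d) and 11.2 kcal/mol at ωB97X-D/def2-SVP.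

The remaining question concerns the whole step, from the two reactants to the product `CC(C)OCc1cnnn1CC#N`. The step carries a -79.9 kcal/mol reaction energy between the separate, relaxed molecules of the two sides, in electronic energy at B3LYP-D3(BJ)/def2-SVP in the gas phase. With the change of basis set, the step carries a -80.9 kcal/mol reaction energy between the separate, relaxed molecules of the two sides, in electronic energy at B3LYP-D3(BJ)/6-31G(d)//B3LYP-D3(BJ)/def2-SVP in the gas phase. With the change of functional, the step carries a -86.6 kcal/mol reaction energy between the separate, relaxed molecules of the two sides, in electronic energy at ωB97X-D/def2-SVP//B3LYP-D3(BJ)/def2-SVP in the gas phase. Outside that comparison, ωB97M-V/def2-TZVP, which benchmarks usually find more accurate, gives this step a barrier of 14.3 kcal/mol and a reaction energy of -78.6 kcal/mol on the same geometries.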